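The forecaster thought at once of a hydrogen hopping between two nitrogens that share one carbon. In `Nc1c[c:1]([NH2:8])[nH:9]c1` the amino nitrogen N8 and the ring nitrogen N9 both sit on C1. H8 has to leave N8 and land on N9 to give `NC1=C[C:1](=[NH:8])[NH2+:9][CH-]1`. So N8-H8 breaks and N9-H8 forms, and the four atoms N8, H8, N9 and C1 make up the ring of the transition state. As drawn, N8-C1 rises to a double bond, N9 ends up with two hydrogens and a positive formal charge, and one ring carbon carries a negative formal charge.

The forecaster reasoned that a hydrogen bridging two nitrogens held close by a common carbon would overlap poorly with both. It expected that alone to make the shift costly. The forecaster argued that the product would sit high in energy, because the ring nitrogen would stop feeding its lone pair into the ring and a bare carbanion would be left behind. The forecaster concluded that the barrier should top this climb and pay for the tight four-atom ring as well. For such a climb the forecaster expected a late transition state. It guessed that H8 would already be closer to N9 than to N8.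

Now to what the calculation finds, geometry to begin with. In the starting material the calculation gives N8-H8 measuring 1.02 Å at the reactant end of the path. At the saddle point it gives 1.29 Å for N9-H8 and 1.41 Å for N8-H8 at the transition state, and the motion over the top shows up as a single imaginary frequency of 1831i cm-1. According to the calculation, the path runs in one stage.

How far have the bonds changed at that point? A word on conventions: charges are IAO charges and bond orders are Wiberg bond orders in the IAO basis, at B3LYP-D3(BJ)/def2-SVP. The calculation gives a bond order of 0.47 for N9-H8 at the transition state and a bond order of 0.38 for N8-H8. By the same count, the two forming and breaking bonds have made 56% of their change in bond order on average. The bond from the amino nitrogen to carbon comes out with a bond order of 1.42 for N8-C1.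

Next the energies, and their convention: unless something else is named, an energy here is an electronic energy at M06-2X/def2-TZVP on geometries from B3LYP-D3(BJ)/def2-SVP in the gas phase, and a barrier is counted from the minimum at the reactant end of the path. The calculation gives a 70.7 kcal/mol barrier in electronic energy above the minimum at the reactant end of the path at M06-2X/def2-TZVP//B3LYP-D3(BJ)/def2-SVP in the gas phase. For the step as a whole it gives a reaction energy of 40.2 kcal/mol in electronic energy between the minima at the two ends of the path at M06-2X/def2-TZVP//B3LYP-D3(BJ)/def2-SVP in the gas phase. The choice of method can be looked at too: on this one geometry the barrier in electronic energy above the minimum at the reactant end of the path in the gas phase comes to 68.6 kcal/mol at B3LYP-D3(BJ)/def2-SVP, 70.0 kcal/mol at ωB97M-V/def2-TZVP and 70.7 kcal/mol at M06-2X/def2-TZVP.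

That leaves the guesses, taken one by one. On the height of the climb, the blind forecast of 55.0 kcal/mol for the barrier in electronic energy above the minimum at the reactant end of the path at M06-2X/def2-TZVP//B3LYP-D3(BJ)/def2-SVP in the gas phase came out 15.7 kcal/mol too low. On where the saddle point lies along the path, the blind forecast that the transition state would be late does not hold: the transition state is central. On the new bond to the ring nitrogen, the blind forecast of 1.28 Å for N9-H8 at the transition state came out 0.01 Å too short, which counts as a hit. On the old bond to the amino nitrogen, the forecast of 1.32 Å for N8-H8 came out 0.09 Å too short, which counts as a hit.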